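Read off the drawing `[BH3-:1][NH3+:9].CC(C)[C:5](C1CC1)=[O:8]>>[BH2:1][NH2:9].CC(C)[C@@H:5](C1CC1)[OH:8]`, the carbonyl carbon C5 of the ketone carries two groups besides O8: an isopropyl group, joined through its branching carbon, and a cyclopropyl group, joined through one ring carbon. O8 is bound to C5 alone. The other molecule is ammonia borane: B1 is joined to N9, each bears three hydrogens, and no carbon group sits on either atom. As drawn, B1 carries a formal negative charge and N9 a formal positive one. Of the hydrogens, H1 stands on B1 and H9 on N9. H1 moves from boron to the carbonyl carbon: B1-H1 breaks and H1-C5 forms. H9 moves from nitrogen to the carbonyl oxygen: H9-N9 breaks and H9-O8 forms. In the same step C5-O8 drops to a single bond. The alcohol that comes out has a new hydrogen on C5 and a new hydroxyl group at O8, and C5 is now a stereocentre, drawn with one defined configuration. B1 and N9 now bear two hydrogens each and no formal charge.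

A card (the numbers of one class's reactions, counted together) of this reaction's class rests on 41 reactions that we have computed ourselves; each is, as drawn, a transfer of two hydrogens from an amine borane to a carbonyl group; these reactions all pair ammonia borane with an aldehyde whose formyl group stands on a saturated carbon, or a ketone, or an amine borane with formaldehyde, an aldehyde whose formyl group stands on a saturated carbon, or a ketone; each holds 8 to 11 non-hydrogen atoms in all. The level is ωB97M-V/def2-TZVP//B3LYP-D3(BJ)/def2-SVP in the gas phase, the energies are electronic, and a barrier counts from the separated molecules. The card's barriers have a median of 3.4 kcal/mol; eight of ten lie between 1.3 kcal/mol and 7.8 kcal/mol. The card's test on itself: each member is left out in turn and given the median of the others; the mean absolute error is 2.3 kcal/mol, and 46% of the estimates lie within two kcal/mol. The card's estimate for this reaction, made without it, comes to 3.4 kcal/mol. This reaction's own calculation finds a barrier of 7.0 kcal/mol. Of the card's barriers eight in ten fill a range, and this one lies inside it. The estimate came out 3.6 kcal/mol too low, a miss larger than the card's mean error of 2.3 kcal/mol. At the saddle point, H9-O8 measures 1.31 Å to 1.44 Å in eight of ten of the card's reactions, 1.39 Å by the card's estimate and 1.31 Å in the calculation; H1-C5 measures 1.37 Å to 1.42 Å in eight of ten of the card's reactions, 1.40 Å by the card's estimate and 1.39 Å in the calculation; H9-N9 measures 1.11 Å to 1.18 Å in eight of ten of the card's reactions, 1.13 Å by the card's estimate and 1.18 Å in the calculation; B1-H1 measures 1.35 Å to 1.38 Å in eight of ten of the card's reactions, 1.36 Å by the card's estimate and 1.37 Å in the calculation.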